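I start with what is drawn. The first molecule is `CC(=O)[N-:9][N+:3](C)=[CH2:5]`. N9 carries the negative formal charge and is bonded to an acetyl group. N3 carries the positive charge, bears a methyl group, and is double-bonded to the methylene carbon C5. The second molecule is `[CH2:8]=[CH2:1]`, ethene, with nothing but hydrogens on C8 and C1.

The product is `CC(=O)[N:9]1[N:3](C)[CH2:5][CH2:8][CH2:1]1`. I compare the two sides. C5-C8 forms. N9-C1 forms. C5-N3 drops to a single bond. C8-C1 drops to a single bond. The formal charges on N9 and N3 are gone in the product. At the saddle point the reacting atoms N9, N3, C5, C8 and C1 form a ring of five atoms.

Now I need an energy, and an energy needs a convention. Here the level is B3LYP-D3(BJ)/def2-SVP in the gas phase and the energies are given in electronic energy, unless something else is named; a barrier is counted from the separated molecules.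

How high is the climb at the level that found the geometries? The calculation gives a barrier of 5.7 kcal/mol in electronic energy above the separated molecules at B3LYP-D3(BJ)/def2-SVP in the gas phase. And what comes back on the product side? The calculation gives a reaction energy of -48.9 kcal/mol in electronic energy between the separate, relaxed molecules of the two sides at B3LYP-D3(BJ)/def2-SVP in the gas phase.

How far does the barrier move when only the level changes? I keep the functional and swap the basis set. The calculation gives a barrier of 5.6 kcal/mol in electronic energy above the separated molecules at B3LYP-D3(BJ)/6-31G(d)//B3LYP-D3(BJ)/def2-SVP in the gas phase. I note that going from B3LYP-D3(BJ)/def2-SVP to B3LYP-D3(BJ)/6-31G(d)//B3LYP-D3(BJ)/def2-SVP, in electronic energy in the gas phase, moves the barrier, counted from the separated molecules, by 0.1 kcal/mol, which counts as about the same. The product side comes with a reaction energy of -49.2 kcal/mol in electronic energy between the separate, relaxed molecules of the two sides at B3LYP-D3(BJ)/6-31G(d)//B3LYP-D3(BJ)/def2-SVP in the gas phase.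

Next I change the functional. The calculation gives a barrier of 9.4 kcal/mol in electronic energy above the separated molecules at M06-2X/6-311+G(d,p)//B3LYP-D3(BJ)/def2-SVP in the gas phase. Against the geometry's own level, going from B3LYP-D3(BJ)/def2-SVP to M06-2X/6-311+G(d,p)//B3LYP-D3(BJ)/def2-SVP, in electronic energy in the gas phase, raises the barrier, counted from the separated molecules, by 3.6 kcal/mol. Beside it stands a reaction energy of -50.7 kcal/mol in electronic energy between the separate, relaxed molecules of the two sides at M06-2X/6-311+G(d,p)//B3LYP-D3(BJ)/def2-SVP in the gas phase.

One functional is left. The calculation gives a barrier of 8.0 kcal/mol in electronic energy above the separated molecules at ωB97M-V/def2-SVP//B3LYP-D3(BJ)/def2-SVP in the gas phase. For this one, going from B3LYP-D3(BJ)/def2-SVP to ωB97M-V/def2-SVP//B3LYP-D3(BJ)/def2-SVP, in electronic energy in the gas phase, raises the barrier, counted from the separated molecules, by 2.3 kcal/mol. What does it give for the product side? The calculation gives a reaction energy of -58.1 kcal/mol in electronic energy between the separate, relaxed molecules of the two sides at ωB97M-V/def2-SVP//B3LYP-D3(BJ)/def2-SVP in the gas phase.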